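Two bonds have to be made in `O=c1o[cH:2][cH:4][cH:5][cH:9]1.CS(=O)(=O)[C:8](C)=[CH2:1]>>CS(=O)(=O)[C@:8]1(C)[C@H:9]2C(=O)O[C@H:2]([CH:4]=[CH:5]2)[CH2:1]1`, and we write them on the board as C9-C8 and C2-C1; nothing drawn has to break outright. As drawn, from left to right, this step is a Diels-Alder reaction of a 2-pyrone with an alkene.

Let us read the partners atom by atom. We walk round the pyrone ring from the ring oxygen: C2, C4, C5, C9, then the carbonyl carbon. The alkene brings two carbons: C8 carries a methyl group and a methylsulfonyl group, and C1 is the methylene end. So C9, the ring carbon beside the carbonyl carbon, meets the substituted alkene carbon, and C2, the ring carbon beside the ring oxygen, meets the methylene end. The drawing has to be rewritten around the ring as well. C9-C5 drops to a single bond, C4-C2 drops to a single bond, C5-C4 rises to a double bond, and C8-C1 drops to a single bond. We end up with C2 and C9 as bridgeheads, joined by three bridges of two atoms each: C4 and C5, C1 and C8, and the ring oxygen with the carbonyl carbon.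

The saddle point and the minima on both sides are optimised at B3LYP-D3(BJ)/def2-SVP; M06-2X/6-31G(d) and PBE0-D3(BJ)/def2-SVP are single points on those geometries. Our questions are plain. How large is the shift in the barrier at each of these two levels? How high does the saddle point stand at each level? What does each level give for the reaction energy?

One convention for the board: read every energy as electronic energy at B3LYP-D3(BJ)/def2-SVP in the gas phase unless the sentence names something else, and every barrier as measured from the separated molecules.

We take the shifts before the barriers themselves. For the first of the two single-point levels, from B3LYP-D3(BJ)/def2-SVP to M06-2X/6-31G(d)//B3LYP-D3(BJ)/def2-SVP the barrier, counted from the separated molecules, rises by 2.2 kcal/mol; both barriers are in electronic energy in the gas phase. For the second, from B3LYP-D3(BJ)/def2-SVP to PBE0-D3(BJ)/def2-SVP//B3LYP-D3(BJ)/def2-SVP the barrier, counted from the separated molecules, falls by 2.6 kcal/mol; both barriers are in electronic energy in the gas phase.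

How high, then, does the saddle point stand? With the saddle point and the minima on both sides kept as optimised at B3LYP-D3(BJ)/def2-SVP, the barrier in electronic energy above the separated molecules in the gas phase comes to 10.4 kcal/mol at B3LYP-D3(BJ)/def2-SVP, 12.6 kcal/mol at M06-2X/6-31G(d) and 7.8 kcal/mol at PBE0-D3(BJ)/def2-SVP.

Now we turn to the product end of the path, the bridged molecule with its two new bonds. The calculation gives a reaction energy of -28.1 kcal/mol in electronic energy between the separate, relaxed molecules of the two sides at B3LYP-D3(BJ)/def2-SVP in the gas phase. Next on the board comes a reaction energy of -33.1 kcal/mol in electronic energy between the separate, relaxed molecules of the two sides at M06-2X/6-31G(d)//B3LYP-D3(BJ)/def2-SVP in the gas phase. The remaining entry is a reaction energy of -37.8 kcal/mol in electronic energy between the separate, relaxed molecules of the two sides at PBE0-D3(BJ)/def2-SVP//B3LYP-D3(BJ)/def2-SVP in the gas phase.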